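The forecaster saw the two molecules as drawn, the product, and the list of bonds that change. It saw no energy, no length and no bond order from the calculation. The reaction as drawn is `Br[c:8]1o[cH:4][cH:5][cH:7]1.CC(=O)/[CH:9]=[CH:3]/Cl>>CC(=O)[C@H:9]1[C@H:4]2O[C@:8](Br)([CH:7]=[CH:5]2)[C@@H:3]1Cl`, and partner A is `Br[c:8]1[cH:7][cH:5][cH:4]o1`, which bears C4, C5, C7 and C8, and partner B is `CC(=O)/[CH:9]=[CH:3]/Cl`, which bears C3 and C9.

What do the drawings alone say? Partner A is a five-membered ring with one oxygen atom, and C8 bears the bromine. In partner B, C3 bears the chlorine and C9 bears the acetyl group. C8-C3 forms and C4-C9 forms. C7-C5 rises to a double bond. C8-C7 drops to a single bond, as does C5-C4, and C3-C9 drops to a single bond as well. The oxygen atom ends up as a bridge in a bicyclic product. At the transition state the reacting atoms form a ring of six atoms, in the exo arrangement, with the carbonyl of the acetyl group s-cis to the C3-C9 double bond.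

How did the forecaster get from there to the two lengths? The forecaster reasoned that the acetyl group would make C3 the electrophilic end of partner B. It reasoned that the bromine would make C8 a poorer nucleophile than C4. The forecaster thought that the pairing of C3 with C8, both of them carrying a halogen, should be the reluctant one. It expected C4-C9 to be the shorter contact at the saddle point, and it expected C8-C3 to be the longer one.

How did it come to a barrier? The forecaster argued that the five-membered ring would give up its cyclic stabilisation, and that partner B would give up the conjugation of its double bond. It expected a further cost from bringing two molecules into one. The forecaster judged that the pairing of ends was the electronically mismatched one, and that the barrier should be set accordingly.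

Where did it put the saddle point? The forecaster pictured a ring only partly closed at its guessed lengths, and it concluded that the transition state should be central.

Now the calculation, beginning with the course of the path: the path runs in one stage.

What is the length of the contact between the two halogen-bearing carbons? The optimised saddle point has C8-C3 measuring 2.01 Å at the transition state. The forecast of 2.50 Å for C8-C3 was 0.49 Å too long.

And the other contact? In the same structure one finds C4-C9 measuring 2.28 Å. For this bond, the forecast of 2.12 Å for C4-C9 was 0.16 Å too short.

How far has the bonding come? A word on the quantities: charges are IAO charges and bond orders are Wiberg bond orders in the IAO basis, at B3LYP-D3(BJ)/def2-SVP. By that count C8-C3 has covered 52% of the way to its product bond order at the transition state, and C4-C9 has covered 37% of the way to its product bond order. For the pair, the two forming bonds have made 44% of their change in bond order on average. On the position of the saddle point, the blind forecast that the transition state would be central holds: the saddle point is central.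

What does it cost to reach this geometry? The convention comes here: barriers are counted from the separated molecules; unless something else is named they are given in free energy (low modes after Grimme, 1 M), in the gas phase, at ωB97M-V/def2-TZVP//B3LYP-D3(BJ)/def2-SVP. Split into the parts of each partner, the 21.8 kcal/mol of electronic energy to distort partner A, the 15.4 kcal/mol of electronic energy to distort partner B and the electronic interaction energy of -20.8 kcal/mol between them add up to the barrier of 16.4 kcal/mol in electronic energy above the separated molecules at B3LYP-D3(BJ)/def2-SVP in the gas phase.

How high is the barrier on the scale that the forecaster was asked about? The calculation arrives at a barrier in free energy (low modes after Grimme, 1 M) above the separated molecules at ωB97M-V/def2-TZVP//B3LYP-D3(BJ)/def2-SVP in the gas phase that comes to 33.0 kcal/mol. Against that value, the blind forecast of 29.5 kcal/mol for the barrier in free energy (low modes after Grimme, 1 M) above the separated molecules at ωB97M-V/def2-TZVP//B3LYP-D3(BJ)/def2-SVP in the gas phase was 3.5 kcal/mol too low.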